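Look at what sits on the reacting atoms in `CCC[C:4]#[N+:1][S-:8].c1cc([C:2]#[CH:6])ccn1>>CCC[c:4]1[n:1][s:8][cH:6][c:2]1-c1ccncc1`. On the left you have `CCC[C:4]#[N+:1][S-:8]`. A propyl chain sits on C4, C4 is joined by a triple bond to N1, and N1 is joined to S8, which carries nothing else. As drawn, N1 bears a formal plus charge and S8 a formal minus charge. What does the other partner bring? It is `c1cc([C:2]#[CH:6])ccn1`, a terminal alkyne. C2 carries a pyridine ring, attached through the ring carbon across from the ring nitrogen, and C6 is the alkyne end, with one hydrogen on it.

Now read the right-hand side, `CCC[c:4]1[n:1][s:8][cH:6][c:2]1-c1ccncc1`. The product carries a new five-membered ring with one nitrogen and one sulfur in it, beside the pyridine ring. Which end has bonded to which? You can read it off the labels: C4 is bonded to C2, and S8 is bonded to C6. Two new bonds have appeared, then, and the propyl chain and the pyridine ring stand on neighbouring ring carbons. The hydrogen has stayed on its carbon, which is now bonded to sulfur. Does anything leave? Nothing does: every heavy atom of both partners is in the product, and the nitrogen-sulfur link is drawn on both sides. The formal charges of the left-hand side are gone on the right. C4-N1 and C2-C6, both drawn as triple bonds on the left, stand as ring bonds on the right. How high is the saddle point between these structures?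

Each number in a solvent rests on single points at the gas-phase geometries, in electronic energy at B3LYP-D3(BJ)/def2-SVP, and is set against the gas phase; the barrier is counted from the complex of the two partners; up to 0.5 kcal/mol counts as about the same. For this step the calculation finds a barrier of 12.7 kcal/mol in the gas phase. Acetonitrile raises the barrier by 2.1 kcal/mol in the conductor-like model and raises it by 2.3 kcal/mol in SMD. Toluene raises the barrier by 1.1 kcal/mol in the conductor-like model and raises it by 1.5 kcal/mol in SMD. In the conductor-like model the barrier comes out 1.0 kcal/mol higher in acetonitrile than in toluene. The charges are IAO charges. The labelled atoms are C4, N1 and S8 of the propyl-bearing partner and C2 and C6 of the alkyne: C4-C2 and S8-C6 form, and C4-N1 and C2-C6 go from triple bonds as drawn to ring bonds. Signs aside, the labelled atoms bear about as much charge at the transition state as at the reactant end of the path. In every 100 steps computed alike whose labelled atoms bear about as much charge, signs aside, at the transition state, acetonitrile in the conductor-like model lowers the barrier in 46, raises it in 18 and leaves it about the same in 36: this step belongs to the 18 with the higher barrier; in SMD acetonitrile raises this step's barrier.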